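Take the step as drawn: `c1(C)c(c[n:1]c2n1ncc2-c1ccc(C(C)C)cc1)C(N[C@@H]1[C@@H](OC)CCCC1)=O.[CH3:6][Br:2]>>O=C(c1c(n2c([n+:1](c1)[CH3:6])c(cn2)-c1ccc(cc1)C(C)C)C)N[C@H]1CCCC[C@@H]1OC.[Br-:2]`. What sits on the reacting atoms? N1 is a ring nitrogen with two ring neighbours: a ring carbon carrying one hydrogen, and the fusion carbon shared by the two rings. Next to that hydrogen-carrying carbon stands the carbon with the amide side chain. The fusion carbon also joins the carbon with the isopropylphenyl group and the bridgehead nitrogen. The heteroarene is a six-membered ring fused to a five-membered ring. C6 carries three hydrogens and Br2. Between the two sides, N1-C6 forms and C6-Br2 breaks. In the product N1 bears a positive formal charge and Br2 is bromide.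

The drawing shows an SN2 attack on an alkyl halide by the ring nitrogen of a pyridine-type heteroarene.

How high is the barrier of this step? In which kind of energy do you quote it? And what do you count it from?

Fix the convention: barriers start from the isolated molecules, in gas-phase electronic energy, save where noted. A neural network potential named OrbMol v2 supplied both geometries and energies.

Now the height itself: the calculation gives this step a 29.2 kcal/mol barrier, in electronic energy, above the separate molecules. What about another kind of energy? Here the next stop is free energy, and it needs one definition. Treating low modes after Grimme means placing each vibration's entropy between that of a harmonic oscillator and that of a free rotor, the softer the vibration the closer to the rotor, while zero-point energy and enthalpy stay harmonic. This saddle point then carries a 41.8 kcal/mol barrier, in free energy (low modes treated after Grimme, 298 K, 1 atm), above the separate molecules. Free energy in place of electronic energy lifts the barrier from the isolated molecules by 12.6 kcal/mol. The path began from a single starting conformer.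

Now the last question. With two partners, do you count from the isolated molecules or from the pair they form? Back in electronic energy, this step carries a 35.5 kcal/mol barrier, in electronic energy, above the complex of the two partners. From the two partners' complex the electronic barrier is 6.3 kcal/mol higher than from the separated molecules. And in free energy, the same saddle point carries a 36.1 kcal/mol barrier, in free energy, above the partners' complex. The potential approximates ωB97M-V in def2-TZVPD.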